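Read as drawn, the reaction `O=[N+]([O-])[C@@H]1[C@H](C2CC2)[C@@H:2]2[CH:4]=[CH:6][C@H:9]1[C:7](=O)[O:5]2>>O=[C:7]=[O:5].O=[N+]([O-])[C@@H]1[C@H](C2CC2)[CH:2]=[CH:4][CH:6]=[CH:9]1` has a nitro group and a cyclopropyl group next to its reacting atoms, each on a ring carbon that carries no label. The step drawn here, read from left to right, is a retro-Diels-Alder loss of carbon dioxide from the bicyclic adduct of a 2-pyrone and an alkene.

The reactant is a bicycle with two bridgehead carbons, C2 and C9, joined by three bridges of two atoms each. One bridge is the double bond between C4 and C6, with C4 bonded to C2 and C6 bonded to C9. A second bridge is the ester group, with O5 on C2 and C7 on C9; C7 also bears the carbonyl oxygen. The third bridge consists of the two unlabelled carbons, each with one hydrogen: the one bonded to C2 bears the cyclopropyl group, and the one bonded to C9 bears the nitro group. Each bridgehead carries one hydrogen. Each pair of bridges closes a six-membered ring.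

Two bonds break, C9-C7 and C2-O5, and the ester bridge leaves as carbon dioxide. In that molecule, O5-C7 rises to a double bond, and C7 has a double bond to each oxygen. In the carbon ring, C9-C6 rises to a double bond, C4-C2 rises to a double bond, and C6-C4 drops to a single bond. The second product is a cyclohexadiene, and its diene runs through C2, C4, C6 and C9.

The level is B3LYP-D3(BJ)/def2-SVP throughout, and the kind of energy is electronic; a solvent model enters by single points alone, on the geometries optimised in the gas phase; every barrier is taken from the reactant at its lowest located minimum. In the gas phase this step's barrier is 30.7 kcal/mol; in a conductor-like polarizable continuum model of acetonitrile it is 28.5 kcal/mol, a shift of -2.2 kcal/mol with the change of medium. In the class as counted, 400 steps, the shift of the barrier has -1.8 kcal/mol as its median and -2.4 kcal/mol to -0.8 kcal/mol as the span of eight in ten; this step belongs to those counted and lies within that span. When a further step of the class is taken up, the class's rule gives that step's barrier in the conductor-like model of acetonitrile as the one in the gas phase less 1.8 kcal/mol, plus or minus 1.0 kcal/mol (so far does the span reach from its median); the margin is as wide as the shift scatters in the class and says nothing of a model's accuracy; with 1.0 kcal/mol of margin on 1.8 kcal/mol, eight cases of ten share the sign of the shift, while its size runs from -2.4 kcal/mol to -0.8 kcal/mol. Carried out on this step, the rule gives 30.7 kcal/mol less 1.8 kcal/mol, that is 28.9 kcal/mol; the barrier computed in the conductor-like model of acetonitrile is 28.5 kcal/mol, so that 0.4 kcal/mol lies between the two, inside the margin; had nothing been taken off, 2.2 kcal/mol would lie between the two.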